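The forecaster could see two drawn structures, the bonds that change, and the method to be used. It could see no energy, no distance and no bond order. The reactant is `C=[C:9]=[N:4][N:6](N)[CH3:8]` and the product is `C=[C:9](/[N:4]=[N:6]/N)[CH3:8]`.

What do the drawings alone say? The methyl carbon C8 sits on N6, which also carries an amino group. N6 is joined to N4, and N4 is doubly bonded to C9, which in turn carries a terminal methylene group. In the product the methyl group stands on C9. C8-N6 breaks and C8-C9 forms. N6-N4 rises to a double bond, and N4-C9 drops to a single bond. The reacting atoms C8, N6, N4 and C9 make up a ring of four atoms at the transition state.

How high should the climb be? The forecaster reasoned that a methyl carbon bound on both sides within four centres would have poor orbital overlap. It reasoned that an alkyl group should migrate poorly, because it would lack a lone pair or a pi system to support the bridging position. The forecaster thought that the amino group on N6 and the methylene group on C9 might help somewhat, but that they would not change the four-centre character. It expected a barrier above that of ordinary pericyclic shifts, yet one that should stay under the cost of full homolysis.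

What should the saddle point look like? The forecaster pictured C8 as a bridging atom whose two partial bonds would both be stretched. It expected the forming bond to carbon to be somewhat the longer of the two, because carbon was thought to be the larger partner. The forecaster judged that bond making and bond breaking would go on at once in such a shift, so the transition state should be central.

Now the geometry. The optimised saddle point has a single imaginary frequency of 671i cm-1, and in it the migrating carbon shows a C8-C9 distance of 2.29 Å at the transition state; for reference, the finished bond has a C8-C9 distance of 1.50 Å at the product end of the path. The blind forecast of 2.15 Å for C8-C9 at the transition state is 0.14 Å shorter than the calculated value and counts as a hit.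

Next comes the bond that the methyl group gives up. It starts with a C8-N6 distance of 1.45 Å at the reactant end of the path, and the calculation finds a C8-N6 distance of 2.16 Å at the transition state. On this length, the forecast of 2.05 Å for C8-N6 is 0.11 Å shorter than the calculated value and counts as a hit.

How high is the saddle point? A word on conventions belongs here: the level is ωB97M-V/def2-TZVP//B3LYP-D3(BJ)/def2-SVP in the gas phase and the energies are given in electronic energy, unless something else is named; a barrier is counted from the minimum at the reactant end of the path. The reaction as a whole comes with a reaction energy of -33.4 kcal/mol in electronic energy between the minima at the two ends of the path at ωB97M-V/def2-TZVP//B3LYP-D3(BJ)/def2-SVP in the gas phase. The climb comes out as a 69.6 kcal/mol barrier in electronic energy above the minimum at the reactant end of the path at ωB97M-V/def2-TZVP//B3LYP-D3(BJ)/def2-SVP in the gas phase. The blind forecast of 39.0 kcal/mol for the barrier in electronic energy above the minimum at the reactant end of the path at ωB97M-V/def2-TZVP//B3LYP-D3(BJ)/def2-SVP in the gas phase lies 30.6 kcal/mol under the calculated value.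

How far have the bonds come at that point? For what comes next, by bond order is meant the Wiberg bond order in the IAO basis, by charge the IAO charge, at B3LYP-D3(BJ)/def2-SVP. The two bonds to the methyl carbon appear as C8-C9 with a bond order of 0.37 at the transition state and C8-N6 with a bond order of 0.41. In terms of progress, C8-C9 has covered 36% of the way to its product bond order, while C8-N6 has covered 59% of the way to its product bond order. The two bonds of the nitrogen backbone stand as N6-N4 with a bond order of 1.31 and N4-C9 with a bond order of 1.58.

Where along the way does the saddle point lie? The two forming and breaking bonds have made 48% of their change in bond order on average. As to its position, the blind forecast that the transition state would be central holds: the transition state is central.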